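`CO/[C:6](=[CH:2]/[C:9](C)=[CH2:7])[CH3:8]`

The bond H8-C7 has to be made and the bond H8-C8 has to be broken in `CO/[C:6](=[CH:2]/[C:9](C)=[CH2:7])[CH3:8]>>CO[C:6]([CH:2]=[C:9](C)[CH3:7])=[CH2:8]`. In the drawing, H8 sits on the methyl carbon C8, attached to C6, which also carries the methoxy group. C7 is the methylene end, attached to C9, which also carries a methyl group. The chain C8, C6, C2, C9, C7 holds five carbons, and H8 moves from one end of it to the other. In the product, C8-C6 rises to a double bond and C2-C9 rises to a double bond, while C6-C2 drops to a single bond and C9-C7 drops to a single bond. As drawn, from left to right, this step is a [1,5]-sigmatropic hydrogen shift.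

The saddle point and the minima on both sides were optimised at B3LYP-D3(BJ)/def2-SVP, and every other level is a single point on those geometries. How high is the barrier at the geometry's own level, what do the other levels give on these structures, and how far does each number lie from the first? Unless the sentence names something else, read every energy as electronic energy at B3LYP-D3(BJ)/def2-SVP in the gas phase and every barrier as measured from the minimum at the reactant end of the path.

The step faces a barrier of 34.9 kcal/mol in electronic energy above the minimum at the reactant end of the path at B3LYP-D3(BJ)/def2-SVP in the gas phase. A first single point on the saddle point and the two minima gives a barrier of 39.3 kcal/mol in electronic energy above the minimum at the reactant end of the path at M06-2X/6-311+G(d,p)//B3LYP-D3(BJ)/def2-SVP in the gas phase. With the basis set changed, the next single point gives a barrier of 39.5 kcal/mol in electronic energy above the minimum at the reactant end of the path at M06-2X/def2-TZVP//B3LYP-D3(BJ)/def2-SVP in the gas phase. A further single point yields a barrier of 34.3 kcal/mol in electronic energy above the minimum at the reactant end of the path at PBE0-D3(BJ)/def2-TZVP//B3LYP-D3(BJ)/def2-SVP in the gas phase. The closing pair of single points gives a barrier of 38.7 kcal/mol in electronic energy above the minimum at the reactant end of the path at ωB97X-D/6-311+G(d,p)//B3LYP-D3(BJ)/def2-SVP in the gas phase and a barrier of 37.3 kcal/mol in electronic energy above the minimum at the reactant end of the path at ωB97X-D/def2-SVP//B3LYP-D3(BJ)/def2-SVP in the gas phase.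

Now the two ends of the path. The step carries a 3.6 kcal/mol reaction energy in electronic energy between the minima at the two ends of the path at B3LYP-D3(BJ)/def2-SVP in the gas phase. The next two single points yield a 3.6 kcal/mol reaction energy in electronic energy between the minima at the two ends of the path at M06-2X/6-311+G(d,p)//B3LYP-D3(BJ)/def2-SVP in the gas phase and a 3.7 kcal/mol reaction energy in electronic energy between the minima at the two ends of the path at M06-2X/def2-TZVP//B3LYP-D3(BJ)/def2-SVP in the gas phase. Next comes a 3.6 kcal/mol reaction energy in electronic energy between the minima at the two ends of the path at PBE0-D3(BJ)/def2-TZVP//B3LYP-D3(BJ)/def2-SVP in the gas phase. The closing pair gives a 3.3 kcal/mol reaction energy in electronic energy between the minima at the two ends of the path at ωB97X-D/6-311+G(d,p)//B3LYP-D3(BJ)/def2-SVP in the gas phase and a 3.6 kcal/mol reaction energy in electronic energy between the minima at the two ends of the path at ωB97X-D/def2-SVP//B3LYP-D3(BJ)/def2-SVP in the gas phase.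

How far does each barrier lie from the first one? Taking the levels in the same order, with B3LYP-D3(BJ)/def2-SVP as the reference, M06-2X/6-311+G(d,p)//B3LYP-D3(BJ)/def2-SVP gives a barrier, counted from the minimum at the reactant end of the path, that is 4.4 kcal/mol higher, in electronic energy in the gas phase. For the second single point, with B3LYP-D3(BJ)/def2-SVP as the reference, M06-2X/def2-TZVP//B3LYP-D3(BJ)/def2-SVP gives a barrier, counted from the minimum at the reactant end of the path, that is 4.6 kcal/mol higher, in electronic energy in the gas phase. For the third, with B3LYP-D3(BJ)/def2-SVP as the reference, PBE0-D3(BJ)/def2-TZVP//B3LYP-D3(BJ)/def2-SVP moves the barrier, counted from the minimum at the reactant end of the path, by no more than 0.6 kcal/mol, in electronic energy in the gas phase: the two values count as about the same. For the fourth, with B3LYP-D3(BJ)/def2-SVP as the reference, ωB97X-D/6-311+G(d,p)//B3LYP-D3(BJ)/def2-SVP gives a barrier, counted from the minimum at the reactant end of the path, that is 3.8 kcal/mol higher, in electronic energy in the gas phase. For the fifth, with B3LYP-D3(BJ)/def2-SVP as the reference, ωB97X-D/def2-SVP//B3LYP-D3(BJ)/def2-SVP gives a barrier, counted from the minimum at the reactant end of the path, that is 2.4 kcal/mol higher, in electronic energy in the gas phase.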